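Read the drawing like any other substrate: `CCCCCCCC[C@H]1SC(=O)[C:4](=[CH2:8])[C@@H]1C(=O)O.C[CH:9]C>>CCCCCCCC[C@H]1SC(=O)[C:4]([CH2:8][CH:9](C)C)[C@@H]1C(=O)O`. C8 is a bare methylene carbon, carrying two hydrogens and doubly bonded to C4. All the substitution sits on C4: it carries the carbonyl carbon of the thioester on one side and, on the other, a ring carbon bearing the carboxylic acid group. The ring is five-membered and holds one sulfur atom. The octyl chain sits on the ring carbon next to sulfur. In the isopropyl radical, the unpaired electron is on C9, which carries two methyl groups and one hydrogen.

The step is an attack of a carbon radical on the methylene carbon of an alkene that bears a carbonyl group. One bond forms, C8-C9, and C8-C4 becomes a single bond. In the product the radical centre sits on C4, between the carbonyl carbon and the ring carbon with the acid group.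

So what does the transition state look like? How close is C9 to C8 there, and how much has the double bond stretched? The new bond shows a C8-C9 length of 2.39 Å in the transition structure and a C8-C9 distance of 1.55 Å at the path's product end. For the double bond C8-C4 the calculation finds a C8-C4 length of 1.32 Å at the reactant end of the path, a C8-C4 distance of 1.35 Å at the saddle point and a C8-C4 distance of 1.48 Å in the path's last minimum.

Now for the energies: the measure is gas-phase electronic energy, from the partners' complex. A neural network potential named OrbMol v2 provided structures and energies. How high is the climb? The computation returns a barrier that comes to 2.3 kcal/mol. And where does the step finish? It closes with a -31.8 kcal/mol reaction energy from start to end of the path. Just one starting conformer and arrangement of the partners was followed. The potential aims to copy ωB97M-V in def2-TZVPD.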